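What barrier does the step `C[C:8](=[O:6])[C:2](c1ccncc1)=[C:9]=[O:3].CO[C:10]#[CH:1]>>CO[c:10]1[o:6][c:8](C)[c:2](-c2ccncc2)[c:9](=[O:3])[cH:1]1` have in two kinds of calculation on one set of geometries, does that step go with its class, and what is to be allowed for on a next step of the class?

In `C[C:8](=[O:6])[C:2](c1ccncc1)=[C:9]=[O:3]`, C2 bears three neighbours: a pyridine ring, joined through the ring carbon opposite its nitrogen; the acetyl carbon C8, which holds a methyl group and the carbonyl oxygen O6; and the ketene carbon C9, which holds O3. In `CO[C:10]#[CH:1]`, C10 bears a methoxy group and C1, the end of the alkyne, bears a hydrogen. As drawn, from left to right, this step is a [4+2] cycloaddition of an alpha-oxoketene with an alkyne to a 4H-pyran-4-one.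

The atoms O6, C8, C2 and C9 make up an open chain in the oxoketene, with O6 and C9 at its two ends, and the alkyne offers C10 and C1 to those ends. Two bonds form: O6-C10 and C9-C1. The methoxy-bearing carbon thus ends up on oxygen, and the hydrogen-bearing carbon on the ketene carbon. Within the chain, O6-C8 drops to a single bond, C8-C2 rises to a double bond and C2-C9 drops to a single bond. C10-C1, a triple bond in the alkyne, is a double bond in the product. The pyridine ring, the methyl group and the methoxy group take part in no bond change, and all atoms of both reactants stay in the one product `CO[c:10]1[cH:1][c:9](=[O:3])[c:2](-c2ccncc2)[c:8](C)[o:6]1`. What is new in it is a six-membered ring of O6, C8, C2, C9, C1 and C10: C8 bears the methyl group, C2 the pyridine ring, C9 the carbonyl oxygen O3, C1 its hydrogen, and C10 the methoxy group.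

Both barriers are electronic energies in the gas phase, counted from the separated molecules, on geometries from B3LYP-D3(BJ)/def2-SVP. This step's barrier is 5.3 kcal/mol at B3LYP-D3(BJ)/def2-SVP and 10.6 kcal/mol at ωB97M-V/def2-TZVP: it moves by +5.3 kcal/mol. In its class, 47 steps computed alike, the same change comes to +7.3 kcal/mol in the median and to between +6.1 kcal/mol and +8.3 kcal/mol in eight of ten: this step lies under the lower end of that span. In eight of ten or more of these steps the class's median, added to the barrier at B3LYP-D3(BJ)/def2-SVP, gave the barrier at ωB97M-V/def2-TZVP to within 1.2 kcal/mol: on a next step of the class computed alike allow for that much. This step's own sum, 12.6 kcal/mol, misses its barrier at ωB97M-V/def2-TZVP by 2.0 kcal/mol: more than the allowance.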